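Look first at the atoms that have to meet in `Fc1ccccc1[C:4]#[N+:5][S-:6].C[C:8]#[C:9]Br>>C[c:8]1[c:4](-c2ccccc2F)[n:5][s:6][c:9]1Br`. On the left, C4 carries a benzene ring with a fluorine on the ring carbon next to the point of attachment. C4 is joined to N5 and N5 to S6, and S6 is the end of that chain; N5 is drawn with a positive formal charge and S6 with a negative one. In the alkyne, C8 carries a methyl group and C9 carries a bromine. What has to happen? C4-C8 forms and S6-C9 forms, and a five-membered ring closes through C4, N5, S6, C9 and C8.

As drawn, from left to right, this step is a 1,3-dipolar cycloaddition of a nitrile sulfide to an alkyne.

So what is open for you here? How high is the barrier, and how far does that number differ from one level to another? The saddle point and the minima on both sides were optimised at B3LYP-D3(BJ)/def2-SVP in the gas phase, and every other level you meet today is a single point on those geometries. Unless something else is named, an energy here is an electronic energy at B3LYP-D3(BJ)/def2-SVP in the gas phase, and a barrier is counted from the separated molecules. For the climb to the saddle point, the calculation finds a barrier in electronic energy above the separated molecules at B3LYP-D3(BJ)/def2-SVP in the gas phase that comes to 10.5 kcal/mol. From reactants to product, the step has a reaction energy in electronic energy between the separate, relaxed molecules of the two sides at B3LYP-D3(BJ)/def2-SVP in the gas phase that comes to -80.7 kcal/mol.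

Now keep the functional and change the basis set. For the climb you now have a barrier in electronic energy above the separated molecules at B3LYP-D3(BJ)/6-31G(d)//B3LYP-D3(BJ)/def2-SVP in the gas phase that comes to 10.4 kcal/mol. The whole step comes out with a reaction energy in electronic energy between the separate, relaxed molecules of the two sides at B3LYP-D3(BJ)/6-31G(d)//B3LYP-D3(BJ)/def2-SVP in the gas phase that comes to -82.3 kcal/mol. Set against B3LYP-D3(BJ)/def2-SVP, B3LYP-D3(BJ)/6-31G(d)//B3LYP-D3(BJ)/def2-SVP moves the barrier, counted from the separated molecules, by 0.1 kcal/mol, which counts as about the same, both in electronic energy in the gas phase.

Next, go back to the first basis set and change the functional. What does the saddle point cost you there? You find a barrier in electronic energy above the separated molecules at ωB97X-D/def2-SVP//B3LYP-D3(BJ)/def2-SVP in the gas phase that comes to 14.7 kcal/mol. And the whole step? It has a reaction energy in electronic energy between the separate, relaxed molecules of the two sides at ωB97X-D/def2-SVP//B3LYP-D3(BJ)/def2-SVP in the gas phase that comes to -86.5 kcal/mol. Set against B3LYP-D3(BJ)/def2-SVP, ωB97X-D/def2-SVP//B3LYP-D3(BJ)/def2-SVP raises the barrier, counted from the separated molecules, by 4.2 kcal/mol, both in electronic energy in the gas phase.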